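The forecaster thought of a single transition state in which both new bonds would form. Let us put the two molecules on the board and see what that asks of them. As drawn, from left to right, this step is a 1,3-dipolar cycloaddition of an azide to an alkyne. Here partner A is `[N-:5]=[N+:2]=[N:8]c1ccc(C(F)(F)F)cc1`, which bears N2, N5 and N8, and partner B is `C[C:7]#[C:1]OC`, which bears C1 and C7.

We read the drawing slowly. In partner A the aryl ring stands on N8, N2 sits in the middle of the chain of nitrogens, and N5 stands at its end. In partner B the triple bond joins C1 and C7, the methoxy group stands on C1 and the methyl group stands on C7. The new bonds are N5-C1 and N8-C7. The drawn product holds a five-membered ring of three nitrogens and two carbons.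

Now we follow the forecaster through the substituents. The forecaster reasoned that the methoxy group would push electron density into the triple bond. It reasoned that this push would raise the filled orbital of partner B and would put the largest amplitude on C7. The forecaster concluded that C7 should be the nucleophilic end. The forecaster argued that the trifluoromethyl group would pull density out of partner A and would lower its empty orbital. Partner A should then be the electrophilic side, and the main donation should run from partner B into partner A.

From there the forecaster turned to the geometry. The forecaster inferred that the bond at the nucleophilic carbon should be the more advanced one. It expected N8-C7 to be the shorter forming bond, and it expected N5-C1 to be the longer one.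

The barrier came next on its list. The forecaster judged that an azide adding to an unactivated alkyne would be fairly demanding. It reasoned that the groups on the two partners would narrow the orbital gap and would lower the cost.

The last question was the look of the transition state. The forecaster expected a strongly exothermic step. It expected both forming bonds to be still long at the transition state, and it expected both partners to be bent and polarized there. The forecaster concluded that the transition state should lie roughly midway, central and neither early nor late.

Now we turn to the calculation, and we begin at the saddle point, which carries a single imaginary frequency of 399i cm-1. The path runs in one stage.

We take the bond to the aryl-bearing nitrogen and find N8-C7 at 2.33 Å at the transition state. The forecast of 2.15 Å for N8-C7 came out 0.18 Å too short.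

Across the ring, the optimised structure has N5-C1 at 2.12 Å. The forecast of 2.35 Å for N5-C1 came out 0.23 Å too long.

To follow the bonding as well as the distances, we note that the bond orders are of Wiberg's kind, in the IAO basis and the charges are IAO charges, at B3LYP-D3(BJ)/def2-SVP. The two new bonds carry an N8-C7 bond order of 0.22 at the transition state and an N5-C1 bond order of 0.31. Two of the bonds that stay in the ring show an N2-N5 bond order of 2.11 and a C7-C1 bond order of 2.36.

How far have the new bonds come? N8-C7 stands at 19% of its change in bond order, and N5-C1 stands at 23% of its change in bond order. On average the two forming bonds stand at 21% of their change in bond order. The blind forecast that the transition state would be central does not hold: this is an early transition state.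

What does the motion over the saddle point look like? N5-C1 makes up 74% of the stretching of the two forming bonds in the imaginary mode, and N8-C7 makes up 26% of the stretching of the two forming bonds in the imaginary mode.

Let us write the frontier orbitals on the board as well. Partner A has the HOMO of partner A at -6.8 eV at B3LYP-D3(BJ)/def2-SVP and the LUMO of partner A at -1.7 eV at B3LYP-D3(BJ)/def2-SVP. Partner B has the HOMO of partner B at -6.2 eV at B3LYP-D3(BJ)/def2-SVP and the LUMO of partner B at 1.5 eV at B3LYP-D3(BJ)/def2-SVP. The gap from the HOMO of partner A to the LUMO of partner B at B3LYP-D3(BJ)/def2-SVP, 8.3 eV, is larger than the gap from the HOMO of partner B to the LUMO of partner A at B3LYP-D3(BJ)/def2-SVP, 4.5 eV.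

We then go through the four ring atoms that take part in the new bonds. N8 has a charge of -0.25 e on N8 at the reactant end of the path and a charge of -0.19 e on N8 at the transition state. C7 has a charge of -0.14 e on C7 at the reactant end of the path and a charge of -0.07 e on C7 at the transition state. N5 has a charge of -0.15 e on N5 at the reactant end of the path and a charge of -0.15 e on N5 at the transition state. C1 has a charge of 0.10 e on C1 at the reactant end of the path and a charge of 0.12 e on C1 at the transition state.

That leaves the energies, and we fix their terms before we write any down. Energies are given in electronic energy at PBE0-D3(BJ)/def2-TZVP//B3LYP-D3(BJ)/def2-SVP in the gas phase, unless something else is named, and a barrier is counted from the complex of the two partners. Over the whole step the calculation gives a -76.0 kcal/mol reaction energy in electronic energy between the minima at the two ends of the path at PBE0-D3(BJ)/def2-TZVP//B3LYP-D3(BJ)/def2-SVP in the gas phase.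

The climb to the saddle point comes out as a 24.4 kcal/mol barrier in electronic energy above the complex of the two partners at PBE0-D3(BJ)/def2-TZVP//B3LYP-D3(BJ)/def2-SVP in the gas phase. The blind forecast of 20.0 kcal/mol for the barrier in electronic energy above the complex of the two partners at PBE0-D3(BJ)/def2-TZVP//B3LYP-D3(BJ)/def2-SVP in the gas phase came out 4.4 kcal/mol too low.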